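The forecaster saw the structures and the bonds that change, along with the level and the medium, and it saw no number of the calculation. The reaction as drawn is `[H]/[N:6]=[C:7](\N)[C:3]1(O)[N:1]=[N:2]1>>N[c:7]1[nH:6][n:1][n:2][c:3]1O`. In the reactant, C3 belongs to a three-membered ring with N1 and N2, and N1 is doubly bonded to N2. C3 also carries a hydroxyl group and is joined to C7, which bears an amino group and the imine nitrogen N6. In the product, a five-membered ring runs through N6, N1, N2, C3 and C7. Of the drawn bonds, N6-N1 forms and C3-N1 breaks.

The forecaster reasoned that N6 would attack N1 within the molecule and that C3-N1 would break in the same motion. The lone pair on N6 should point toward N1 once the imine adopts the right orientation. The forecaster judged that the three-membered ring would act as the leaving group. Several features should make this step comparatively easy. The forecaster argued that stretching C3-N1 in so small a ring should cost comparatively little. The hydroxyl group on C3 should stabilize the partial positive character developing on that carbon, and the amino group on C7 should push density onto N6. That would make N6 a better nucleophile. A geometric cost should remain, since the lone pair would have to come into line with the breaking bond while the molecule twists. The product ring should make the step strongly exothermic, so the transition state should be reached before the bonds have moved far. The breaking C3-N1 bond should be stretched only moderately beyond its value in the ring, and the forming N6-N1 bond should still be long. The forecaster concluded that the transition state would be early and that the barrier would be that of a comparatively easy step.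

The geometry comes next, starting from the bond that breaks. For this bond, the calculation has C3-N1 at 1.46 Å at the reactant end of the path and C3-N1 at 1.80 Å at the transition state. The forecast of 1.92 Å for C3-N1 came out 0.12 Å too long, which counts as a hit. For the bond that forms, the computed path offers N6-N1 at 1.33 Å at the product end of the path and N6-N1 at 1.42 Å at the transition state. The forecast of 2.05 Å for N6-N1 came out 0.63 Å too long.

Bond orders describe the same saddle point in another way. By bond order is meant the Wiberg bond order in the IAO basis, by charge the IAO charge, at B3LYP-D3(BJ)/def2-SVP. The optimised structure carries N6-N1 with a bond order of 1.03 at the transition state and C3-N1 with a bond order of 0.48. Along the carbon side of the new ring, the same structure has N6-C7 with a bond order of 1.43 and C3-C7 with a bond order of 0.82. Within the old ring, it has C3-N2 with a bond order of 1.48 and N1-N2 with a bond order of 0.87. How far have the two main bonds come? N6-N1 has covered 80% of the way to its product bond order, and C3-N1 has covered 51% of the way to its product bond order. The two forming and breaking bonds have made 65% of their change in bond order on average, with a synchronicity of 0.78 at the transition state. Along the path C3-N1 lags behind N6-N1, and the path has a single stage. The blind forecast that the transition state would be early does not hold: the saddle point is late.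

Charges on the reacting atoms come next. The imine nitrogen has -0.52 e on N6 at the reactant end of the path and -0.14 e on N6 at the transition state. Its partner in the new bond has -0.05 e on N1 at the reactant end of the path and -0.32 e on N1 at the transition state. The ring carbon has 0.30 e on C3 at the reactant end of the path and 0.39 e on C3 at the transition state.

The energies remain. The level is ωB97M-V/def2-TZVP//B3LYP-D3(BJ)/def2-SVP in the gas phase and the energies are given in electronic energy, unless something else is named; a barrier is counted from the minimum at the reactant end of the path. From reactant to product, the step has a reaction energy in electronic energy between the minima at the two ends of the path at ωB97M-V/def2-TZVP//B3LYP-D3(BJ)/def2-SVP in the gas phase that comes to -23.0 kcal/mol. The climb to the saddle point comes out as a barrier of 84.5 kcal/mol in electronic energy above the minimum at the reactant end of the path at ωB97M-V/def2-TZVP//B3LYP-D3(BJ)/def2-SVP in the gas phase. The blind forecast of 24.0 kcal/mol for the barrier in electronic energy above the minimum at the reactant end of the path at ωB97M-V/def2-TZVP//B3LYP-D3(BJ)/def2-SVP in the gas phase came out 60.5 kcal/mol too low.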